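`CCO[C:4](=[CH2:8])[N-:2][N+:5]#[C:1]c1ccccc1`

Start with the groups on the reacting atoms: a phenyl ring sits on C1, an ethoxy group sits on C4, and C8 is a plain methylene end carrying two hydrogens. The reaction as drawn is `CCO[C:4](=[CH2:8])[N-:2][N+:5]#[C:1]c1ccccc1>>CCO[C:4]1=[N:2][N:5]=[C:1](c2ccccc2)[CH2:8]1`. As drawn, from left to right, this step is a 1,5-electrocyclisation of an N-vinyl nitrile imine.

In the reactant, `[CH2:8]=[C:4]([N-:2][N+:5]#[C:1]c1ccccc1)OCC`, the reacting atoms lie in an open chain, running C8, C4, N2, N5, C1. C8 is double-bonded to C4. Besides C8, C4 carries the ethoxy oxygen and is joined by a single bond to N2. N2 has two neighbours, C4 and N5, and bears a formal negative charge. N5 bears a formal positive charge and is triple-bonded to C1. The phenyl ring is the one further neighbour of C1. The two formal charges cancel, and the molecule is neutral overall. Each end of the chain is a carbon: C8 with its two hydrogens, C1 with its phenyl ring.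

These two ends are the atoms that join. C1-C8 forms. C4-C8 drops to a single bond. N2-C4 rises to a double bond. C1-N5 drops from a triple to a double bond. N2-N5 is drawn as a single bond on both sides of the arrow. All of this happens in the same step, and the ethoxy group and the phenyl ring stay on their carbons. What is new in the product, `CCO[C:4]1=[N:2][N:5]=[C:1](c2ccccc2)[CH2:8]1`, is a five-membered ring of three carbons and two nitrogens, with the formal charges gone and C8 now a ring methylene.

Both barriers are electronic energies in the gas phase, counted from the reactant at its lowest located minimum, on geometries from B3LYP-D3(BJ)/def2-SVP. -1.6 kcal/mol: by so much this step's barrier moves from B3LYP/def2-SVP, 15.1 kcal/mol, to B3LYP-D3(BJ)/def2-SVP, 13.5 kcal/mol. The class's own record, 99 steps computed alike: a median move of -1.5 kcal/mol, eight of ten from -2.0 kcal/mol to -0.7 kcal/mol: this step lies inside that span. What to allow for on a next step of this class computed alike: 0.8 kcal/mol around the barrier at B3LYP/def2-SVP with the class's median added, as in eight of ten or more of these steps. For this step the sum is 13.6 kcal/mol and the barrier at B3LYP-D3(BJ)/def2-SVP 13.5 kcal/mol: 0.1 kcal/mol apart, within the allowance; without the median added the miss is 1.6 kcal/mol; this step is itself among the 99 steps counted.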